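Which bonds have to be made and broken in `c1ccc(C[C:8]#[CH:6])nc1.C[S:7][OH:3]>>C[S@@:7](/[CH:6]=[CH:8]/Cc1ccccn1)=[O:3]`? C6-S7 and C8-H3 are new on the product side, and O3-H3 is gone.

The step drawn here, read from left to right, is a syn addition of a sulfenic acid to an alkyne over five centres, giving the vinyl sulfoxide.

Which molecules stand on the left? `[CH:6]#[C:8]Cc1ccccn1` is a terminal alkyne: C6 is its end carbon, carrying one hydrogen, and C8 is the inner alkyne carbon, joined through a methylene group to a pyridine ring at the ring carbon next to the nitrogen. `C[S:7][OH:3]` is the sulfenic acid of the step, with a methyl group on S7, and with S7 bonded to O3, which carries H3.

Which atoms react? C8 and C6 belong to the alkyne, while S7, O3 and H3 belong to the acid.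

What stands on the right? One molecule stands there, the vinyl sulfoxide `C[S@](=O)/C=C/Cc1ccccn1`.

Which drawn bond orders differ between the two sides? C8-C6 is a triple bond on the left and a double bond on the right. The bond between sulfur and oxygen is single on the left and double on the right.

How are the groups arranged in the product as drawn? Across C8-C6, S7 and H3 stand on the same side, and the methylene group on C8 stands opposite S7. S7 is drawn as a stereocentre with a defined configuration.

Both reaction energies are taken between the separate, relaxed molecules of the two sides, the reactant side's energy being taken off the product side's; in this class two molecules become one; everything here is at B3LYP-D3(BJ)/def2-SVP in the gas phase, the geometries and harmonic frequencies too. This step's reaction energy is -25.0 kcal/mol in electronic energy and -22.1 kcal/mol with zero-point energy: a correction of +2.9 kcal/mol. The correction is a change in zero-point energy, the energy that every vibration keeps even at absolute zero: one molecule made from two has more vibrations than the two had together. Whatever the class, over 22,029 computed steps in which two molecules become one, the largest with 28 non-hydrogen atoms, +4.5 kcal/mol is the median correction, and from +3.4 kcal/mol to +5.6 kcal/mol lie four in five; for a similar step of a class not counted here: add 4.5 kcal/mol to its electronic reaction energy; margin 1.1 kcal/mol. That count is mostly of cycloadditions, though, and a whole class of any kind can lie outside its margin. Set apart as this class, 289 counted steps show a median correction of +2.9 kcal/mol, with +2.7 kcal/mol to +3.1 kcal/mol for four in five; this step lies inside that range. On a further step of the class the estimate of the reaction energy with zero-point energy is its electronic reaction energy plus 2.9 kcal/mol, give or take 0.2 kcal/mol, that range's farthest reach from its median; the margins told here describe the correction's spread, not the reaction energy's accuracy. On this step, by the count of molecules alone, -25.0 kcal/mol plus 4.5 kcal/mol gives -20.5 kcal/mol, 1.6 kcal/mol from the computed -22.1 kcal/mol: outside the count's margin of 1.1 kcal/mol. With the class's median, -25.0 kcal/mol plus 2.9 kcal/mol, the estimate for this step, -22.1 kcal/mol, meets the computed value to the tenth; here the class's rule comes nearer.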